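In the reactant `Clc1ccccc1[C:10]#[N+:7][CH-:4][C:2]1=[C:6]([CH3:9])CCC1`, C10 bears a phenyl ring with a chlorine atom ortho to it, and C9 is a methyl carbon on C6, with H9 as one of its three hydrogens. The product is `Clc1ccccc1/[CH:10]=[N:7]/[CH:4]=[C:2]1/CCC[C:6]1=[CH2:9]`. The step drawn here, read from left to right, is a [1,6] shift of hydrogen from a methyl group, cis to the dipole on the far carbon of the vinyl group, to the nitrile carbon of a C-vinyl nitrile ylide, giving a 2-azatriene. The reactant is neutral as a whole and carries formal charges on two neighbouring atoms, plus on N7 and minus on C4. The carbocycle of the reactant is a five-membered ring with one double bond inside the ring. The carbocycle of the product is again five-membered, with no double bond inside the ring and two double bonds leading out of it. Read along the chain from the methyl carbon, C9, C6, C2, C4, N7 and C10 are the six atoms of the shift, with H9 bound at one end in the reactant and at the other end in the product. One bond is new on the product side, H9-C10, and one is gone, H9-C9. C9 becomes a methylene end as C9-C6 rises to a double bond. C6-C2 drops to a single bond, and C2-C4 rises to a double bond. The carbon-nitrogen bond at the nitrile carbon is drawn triple in the reactant and double in the product, and the product is drawn with no formal charges. Throughout this class one molecule becomes another; both reaction energies are taken between the reactant and the product, each at its lowest located minimum, the reactant side's energy being taken off the product side's; a single level serves throughout, B3LYP-D3(BJ)/def2-SVP in the gas phase, for geometries and harmonic frequencies too; free energies are for ideal gases at 298.15 K, each species at 1 atm; the entropy term of a correction is minus that temperature times the change of entropy, so a loss of entropy gives it a plus sign. This step's reaction energy: -22.3 kcal/mol in electronic energy, -20.4 kcal/mol in free energy; the correction is +1.9 kcal/mol. As many molecules come out as went in, so free motion is neither won nor lost to speak of: the entropy term alone comes to +1.3 kcal/mol; zero-point energy and thermal enthalpy make up the other +0.6 kcal/mol of the correction. For the 17,607 computed steps of whatever class in which one molecule becomes another, the largest with 26 non-hydrogen atoms, the correction has a median of +0.1 kcal/mol, and four in five lie between -1.6 kcal/mol and +3.1 kcal/mol; where no class is known, the rule by the count of molecules adds nothing to the electronic reaction energy; keep a margin of 3.0 kcal/mol. In this one class 166 steps are counted: median correction +2.2 kcal/mol, four fifths of them between +1.3 kcal/mol and +3.2 kcal/mol; the step told here stands inside that range. For a further step of the class: add 2.2 kcal/mol to its electronic reaction energy to obtain the one in free energy; margin 1.0 kcal/mol, the greatest distance from the median inside that range; at least four in five of the counted steps lie within it; both margins are on the correction between the two kinds of energy, neither on the level's own error. Worked on this step, the rule by the count of molecules keeps -22.3 kcal/mol; the calculation has -20.4 kcal/mol; the two lie 1.9 kcal/mol apart, inside the count's margin of 3.0 kcal/mol. By the class's rule the estimate is -22.3 kcal/mol plus 2.2 kcal/mol, or -20.1 kcal/mol: a gap of 0.3 kcal/mol to the computed -20.4 kcal/mol, inside that rule's margin of 1.0 kcal/mol; on this step the class's rule is the closer of the two.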